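Reading off the drawing, `Cc1c(C[N:5](C)Cc2ccccc2)c(c2ccc(cc2[nH]1)C(F)(F)F)=O.C[CH2:1][Br:8]>>Cc1[nH]c2cc(C(F)(F)F)ccc2c(=O)c1C[N@+:5](C)(Cc1ccccc1)[CH2:1]C.[Br-:8]`: N5 carries a methyl group, a benzyl group and a methylene that joins it to the fused ring system bearing the trifluoromethyl group. C1 is the methylene of the ethyl group, bonded to its methyl carbon, two hydrogens and Br8. N5-C1 forms and C1-Br8 breaks, in the same step. The left side has two neutral molecules. The right side has a cation with the formal positive charge on N5, beside a bromide anion.

As drawn, the step is a displacement of halide from an alkyl halide by a tertiary amine.

What should the barrier look like from the structures alone? The forecaster reasoned that charge separates here with only the ion pair's own electrostatics to steady it, and it expected that to push the barrier up. It thought the methyl group on C1 would add a penalty against a tertiary amine. It expected the large substrate and its nearby carbonyl oxygen to offset part of that penalty by steadying the growing positive charge.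

For the geometry, the forecaster expected C1-Br8 to be strongly stretched at the transition state. N5-C1 should stay clearly longer than a finished ammonium bond, and the forecaster reasoned that the tertiary nitrogen would keep it somewhat longer than with small amines.

The computation returns a C1-Br8 length of 1.96 Å at the path's reactant end, against 2.07 Å for N5-C1 and 2.49 Å for C1-Br8 at the transition state. The forecast of 2.08 Å for N5-C1 was 0.01 Å too long. For the carbon-bromine stretch, the forecast of 2.62 Å for C1-Br8 came out 0.13 Å too long. The finished bond comes out with N5-C1 measuring 1.51 Å at the path's end.

The charges and the Wiberg bond orders were taken from GFN2-xTB. They give an N5-C1 bond order of 0.31 at the saddle and a C1-Br8 bond order of 0.57.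

Which partner gives electrons? The substrate has given up charge at the saddle point, and the bromoethane has taken up charge at the saddle point.

How high is the climb?

The origin of the energies and structures is OrbMol v2, a neural network potential.

Values are gas-phase electronic energy, counted from the isolated molecules, unless said otherwise.

The step costs a 25.0 kcal/mol barrier. The blind guess of 22.0 kcal/mol for the barrier came out 3.0 kcal/mol too low. One initial conformer underlies the barrier. The potential approximates ωB97M-V/def2-TZVPD.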